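Look at the two molecules with me before any energy comes up. The first is `C=C/C=C/[c:5]1o[cH:8][cH:7][cH:6]1`, a five-membered ring holding one oxygen. C5 sits next to that oxygen and carries a butadienyl chain; C8, on the other side of the oxygen, carries only hydrogen. The second is `O=C[CH:4]=[CH2:1]`, where C4 bears the aldehyde group and C1 is a plain methylene end. What must happen to reach `C=C/C=C/[C@@:5]12O[C@@H:8]([CH:7]=[CH:6]1)[C@H:4](C=O)[CH2:1]2`? C5-C1 forms and C8-C4 forms. Within the ring, C5-C6 and C7-C8 each drop to a single bond, and C6-C7 rises to a double bond. C1-C4 drops to a single bond as well. At the saddle point the reacting atoms make a ring of six, and the approach is exo with the aldehyde partner s-cis.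

Now you ask: how high is the barrier? And which barrier do you mean? A convention comes before any figure: what follows is electronic energy at ωB97M-V/def2-TZVP on geometries from B3LYP-D3(BJ)/def2-SVP in the gas phase wherever nothing else is named, with each barrier counted from the separated molecules. For this saddle point the calculation finds a 20.6 kcal/mol barrier in electronic energy above the separated molecules at ωB97M-V/def2-TZVP//B3LYP-D3(BJ)/def2-SVP in the gas phase.

What does zero-point energy do? You get a 22.0 kcal/mol barrier in electronic energy with zero-point energy above the separated molecules at ωB97M-V/def2-TZVP//B3LYP-D3(BJ)/def2-SVP in the gas phase. Next in line is a 21.2 kcal/mol barrier in enthalpy above the separated molecules at ωB97M-V/def2-TZVP//B3LYP-D3(BJ)/def2-SVP in the gas phase. And the free energy? Here the same saddle point stands for a 34.8 kcal/mol barrier in free energy (harmonic, 1 atm) above the separated molecules at ωB97M-V/def2-TZVP//B3LYP-D3(BJ)/def2-SVP in the gas phase.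

What is the treatment after Grimme? Each vibration's entropy is placed between that of a harmonic oscillator and that of a free rotor, closer to the rotor the softer the vibration is, while zero-point energy and enthalpy stay harmonic. With it the computed value is a 35.4 kcal/mol barrier in free energy (low modes after Grimme, 1 atm) above the separated molecules at ωB97M-V/def2-TZVP//B3LYP-D3(BJ)/def2-SVP in the gas phase.

The standard state is also a choice. The harmonic count then comes out as a 32.9 kcal/mol barrier in free energy (harmonic, 1 M) above the separated molecules at ωB97M-V/def2-TZVP//B3LYP-D3(BJ)/def2-SVP in the gas phase, and the Grimme count as a 33.5 kcal/mol barrier in free energy (low modes after Grimme, 1 M) above the separated molecules at ωB97M-V/def2-TZVP//B3LYP-D3(BJ)/def2-SVP in the gas phase.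

Now keep the geometries and change the level. Side by side, on the geometries optimised at B3LYP-D3(BJ)/def2-SVP, the saddle point's and those of the minima on both sides, the barrier in electronic energy above the separated molecules in the gas phase comes to 19.4 kcal/mol at B3LYP-D3(BJ)/def2-SVP, 21.7 kcal/mol at M06-2X/def2-TZVP, 17.7 kcal/mol at PBE0-D3(BJ)/def2-TZVP, 19.7 kcal/mol at ωB97X-D/def2-SVP and 20.6 kcal/mol at ωB97M-V/def2-TZVP. Against the geometry's own level, in electronic energy in the gas phase, the change from B3LYP-D3(BJ)/def2-SVP to M06-2X/def2-TZVP//B3LYP-D3(BJ)/def2-SVP raises the barrier, counted from the separated molecules, by 2.2 kcal/mol. In the next case, in electronic energy in the gas phase, the change from B3LYP-D3(BJ)/def2-SVP to PBE0-D3(BJ)/def2-TZVP//B3LYP-D3(BJ)/def2-SVP lowers the barrier, counted from the separated molecules, by 1.7 kcal/mol. Finally, in electronic energy in the gas phase, the change from B3LYP-D3(BJ)/def2-SVP to ωB97X-D/def2-SVP//B3LYP-D3(BJ)/def2-SVP moves the barrier, counted from the separated molecules, by 0.3 kcal/mol, which counts as about the same.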